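Five reacting atoms form the ring at the saddle point of `C=CC[N+:5](=[CH2:8])[O-:4].C[C:2]1=[C:7](C)C(=O)OC1=O>>C=CC[N:5]1[CH2:8][C@@:2]2(C)C(=O)OC(=O)[C@@:7]2(C)[O:4]1`. As drawn, from left to right, this step is a 1,3-dipolar cycloaddition of a nitrone to an alkene.

Which atoms are these? In `C=CC[N+:5](=[CH2:8])[O-:4]` the methylene carbon C8 is doubly bonded to N5, and N5 also carries O4 and an open carbon chain that ends in a double bond. In `C[C:2]1=[C:7](C)C(=O)OC1=O` C2 and C7 are joined by a double bond and each bears a methyl group. Both belong to a five-membered ring that closes through two carbonyl carbons and a ring oxygen. C8, N5 and O4 on one partner and C2 and C7 on the other are the five.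

What must happen to the bonds as drawn? Two bonds form: C8-C2 and O4-C7. C8-N5 drops to a single bond, and C2-C7 drops to a single bond. The saddle point is exo.

Where do the energies come from? The saddle point and the minima on both sides were optimised at B3LYP-D3(BJ)/def2-SVP, and every other level here is a single point on those geometries. The level is B3LYP-D3(BJ)/def2-SVP in the gas phase, the energies are given in electronic energy and a barrier is counted from the separated molecules, unless something else is named.

How far does the barrier differ from level to level, and how high is it at each? The shifts come first. What happens when the basis set alone is changed? In electronic energy in the gas phase, the change from B3LYP-D3(BJ)/def2-SVP to B3LYP-D3(BJ)/def2-TZVP//B3LYP-D3(BJ)/def2-SVP raises the barrier, counted from the separated molecules, by 6.7 kcal/mol.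

What does a second functional do, first with the basis set of the geometry's own level and then with the other one? In electronic energy in the gas phase, the change from B3LYP-D3(BJ)/def2-SVP to PBE0-D3(BJ)/def2-SVP//B3LYP-D3(BJ)/def2-SVP lowers the barrier, counted from the separated molecules, by 1.9 kcal/mol. With the other basis set, in electronic energy in the gas phase, the change from B3LYP-D3(BJ)/def2-SVP to PBE0-D3(BJ)/def2-TZVP//B3LYP-D3(BJ)/def2-SVP raises the barrier, counted from the separated molecules, by 4.2 kcal/mol.

Two further levels remain, each with a name of its own. For the first of them, in electronic energy in the gas phase, the change from B3LYP-D3(BJ)/def2-SVP to M06-2X/def2-TZVP//B3LYP-D3(BJ)/def2-SVP raises the barrier, counted from the separated molecules, by 7.0 kcal/mol. For the second, in electronic energy in the gas phase, the change from B3LYP-D3(BJ)/def2-SVP to ωB97X-D/6-311+G(d,p)//B3LYP-D3(BJ)/def2-SVP raises the barrier, counted from the separated molecules, by 5.1 kcal/mol.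

How high, then, is the barrier itself? The starting figure is a barrier of 4.9 kcal/mol at B3LYP-D3(BJ)/def2-SVP in the gas phase, in electronic energy, above the separated molecules. In the same order of levels, the calculation next arrives at a barrier of 11.6 kcal/mol at B3LYP-D3(BJ)/def2-TZVP//B3LYP-D3(BJ)/def2-SVP in the gas phase, in electronic energy, above the separated molecules. The second functional shows a barrier of 3.0 kcal/mol at PBE0-D3(BJ)/def2-SVP//B3LYP-D3(BJ)/def2-SVP in the gas phase, in electronic energy, above the separated molecules. Its other basis set brings a barrier of 9.1 kcal/mol at PBE0-D3(BJ)/def2-TZVP//B3LYP-D3(BJ)/def2-SVP in the gas phase, in electronic energy, above the separated molecules. The two remaining levels follow, beginning with a barrier of 11.9 kcal/mol at M06-2X/def2-TZVP//B3LYP-D3(BJ)/def2-SVP in the gas phase, in electronic energy, above the separated molecules. The last entry is a barrier of 10.0 kcal/mol at ωB97X-D/6-311+G(d,p)//B3LYP-D3(BJ)/def2-SVP in the gas phase, in electronic energy, above the separated molecules.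

What separates the two sides of the step? The calculation starts from a -26.1 kcal/mol reaction energy at B3LYP-D3(BJ)/def2-SVP in the gas phase, in electronic energy, between the separate, relaxed molecules of the two sides. Next stands a -18.3 kcal/mol reaction energy at B3LYP-D3(BJ)/def2-TZVP//B3LYP-D3(BJ)/def2-SVP in the gas phase, in electronic energy, between the separate, relaxed molecules of the two sides. The second functional shows a -33.0 kcal/mol reaction energy at PBE0-D3(BJ)/def2-SVP//B3LYP-D3(BJ)/def2-SVP in the gas phase, in electronic energy, between the separate, relaxed molecules of the two sides. Its other basis set brings a -26.8 kcal/mol reaction energy at PBE0-D3(BJ)/def2-TZVP//B3LYP-D3(BJ)/def2-SVP in the gas phase, in electronic energy, between the separate, relaxed molecules of the two sides. Then comes a -28.7 kcal/mol reaction energy at M06-2X/def2-TZVP//B3LYP-D3(BJ)/def2-SVP in the gas phase, in electronic energy, between the separate, relaxed molecules of the two sides. The last entry is a -29.0 kcal/mol reaction energy at ωB97X-D/6-311+G(d,p)//B3LYP-D3(BJ)/def2-SVP in the gas phase, in electronic energy, between the separate, relaxed molecules of the two sides.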